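Which bonds have to be made and broken when the open-chain reactant of this step becomes its cyclic product, `COC/[N:1]=[C:2](\C)[N-:4][N+:6]#[C:5]C>>COC[n:1]1[c:5](C)[n:6][n:4][c:2]1C`? The step drawn here, read from left to right, is a ring closure of an N-imidoyl nitrile imine to a 4H-1,2,4-triazole. The bond to be made is C5-N1, and it joins the two ends of the reacting chain. No bond is drawn as broken outright: the other changes are changes of drawn bond order. C5-N6, a triple bond on the reactant side, is a double bond on the product side. C2-N1 drops to a single bond. N4-C2 rises to a double bond. The reactant is a neutral molecule that carries two formal charges, with N6 drawn positive and N4 drawn negative. C5 is the carbon end of the nitrile imine unit, and N1 is the nitrogen of the imidoyl unit. C5 carries a methyl group, N1 carries a methoxymethyl group, and C2 carries a second methyl group. The product is a neutral five-membered ring of three nitrogen atoms and two carbon atoms, and it is drawn with no formal charge. The two reaction energies told here are taken between the reactant and the product, each at its lowest located minimum, as the product side's energy less the reactant side's; throughout this class one molecule becomes another; everything here is at B3LYP-D3(BJ)/def2-SVP in the gas phase, the geometries and harmonic frequencies too; 298.15 K, every species an ideal gas at 1 atm. This step has an electronic reaction energy of -57.0 kcal/mol; in free energy it stands at -51.6 kcal/mol: a correction of +5.4 kcal/mol. This correction is made of +1.8 kcal/mol in zero-point energy and thermal enthalpy and +3.6 kcal/mol in the entropy term. Class aside, over 14,077 computed steps in which one molecule becomes another, none larger than 26 non-hydrogen atoms, the median of the corrections is 0.0 kcal/mol and four in five fall between -1.7 kcal/mol and +2.8 kcal/mol; where no class is known, nothing is added to the electronic reaction energy; keep a margin of 2.8 kcal/mol. In this one class 33 steps are counted: median correction +4.6 kcal/mol, four fifths of them between +4.1 kcal/mol and +6.1 kcal/mol; the step told here stands inside that range. The reaction energy in free energy of a further step of this class is estimated by its electronic reaction energy plus 4.6 kcal/mol, the margin being 1.5 kcal/mol (how far that range reaches from its median); the margins told here describe the correction's spread, not the reaction energy's accuracy. This step by the coarser rule: -57.0 kcal/mol unchanged, against -51.6 kcal/mol from the calculation, a gap of 5.4 kcal/mol, outside that rule's margin of 2.8 kcal/mol. The class's rule on this step: -57.0 kcal/mol plus 4.6 kcal/mol gives -52.4 kcal/mol, 0.8 kcal/mol from the computed -51.6 kcal/mol, inside the class's margin of 1.5 kcal/mol; here the class's rule comes nearer.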